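`CC(=O)[C:1]#[N+:5][O-:3].COC[C:7](C(F)F)=[O:6]`

Which atoms make up the ring in which the bonds change? They are C1, N5 and O3 of one molecule and C7 and O6 of the other, labelled in the reaction as drawn: `CC(=O)[C:1]#[N+:5][O-:3].COC[C:7](C(F)F)=[O:6]>>COC[C@:7]1(C(F)F)[O:3][N:5]=[C:1](C(C)=O)[O:6]1`.

As drawn, from left to right, this step is a 1,3-dipolar cycloaddition of a nitrile oxide to a carbonyl group.

What is each molecule on the left? One is the nitrile oxide: C1 is joined by a triple bond to N5, which bears a formal positive charge, and N5 is bonded to O3, which bears a formal negative charge. An acetyl group sits on C1. The other is a ketone: C7 is joined by a double bond to O6, and it carries a difluoromethyl group and a methoxymethyl group.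

What stands on the right? One molecule with a five-membered ring, running C1, O6, C7, O3, N5 and back to C1. It carries no formal charges.

Which bonds are new? Two bonds form: C1-O6 joins the carbon of the nitrile oxide to the ketone oxygen, and O3-C7 joins the oxygen of the nitrile oxide to the ketone carbon.

Which bonds are gone? No atom leaves, and no link between two atoms is lost outright. C1-N5 drops to a double bond, and O6-C7 drops to a single bond.

What is new at the reacting atoms? C7 is a stereocentre on the product side, drawn in one configuration.

In this class two molecules become one; both reaction energies are taken between the separate, relaxed molecules of the two sides, the reactant side's energy being taken off the product side's; everything here is at B3LYP-D3(BJ)/def2-SVP in the gas phase, the geometries and harmonic frequencies too; 298.15 K, every species an ideal gas at 1 atm; the entropy term means minus the temperature times the entropy of the product side less that of the reactant side, so lost entropy shows as a plus.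

For this step the calculation gives a reaction energy of -35.7 kcal/mol in electronic energy and of -18.4 kcal/mol in free energy: its correction is +17.3 kcal/mol.

Two molecules end as one, so free motion has turned into vibration: the entropy term alone comes to +15.1 kcal/mol; the rest of the correction, +2.2 kcal/mol, is zero-point energy and thermal enthalpy.

Across all classes, over 30,148 computed steps in which two molecules become one (none larger than 28 non-hydrogen atoms), the correction has a median of +18.1 kcal/mol, and four in five lie between +16.0 kcal/mol and +19.8 kcal/mol; where no class is known, the rule by the count of molecules serves: add 18.1 kcal/mol to the electronic reaction energy and keep a margin of 2.1 kcal/mol. That margin comes from the classes counted, most of them cycloadditions, and does not hold for every class: many steps that join two molecules add only about 15 kcal/mol.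

Counting this class alone, 75 steps give a median correction of +17.4 kcal/mol, four in five between +16.2 kcal/mol and +18.4 kcal/mol; this step lies inside that range.

With the class known, add 17.4 kcal/mol to a further step's electronic reaction energy to get the one in free energy, with a margin of 1.2 kcal/mol, and at least four in five of the counted corrections lie that near the median; it is the correction's spread that the margin measures: how accurate the reaction energy is at this level is another matter.

For this step the count of molecules alone leads to -17.6 kcal/mol, the calculation to -18.4 kcal/mol: a gap of 0.8 kcal/mol, inside the count's margin of 2.1 kcal/mol.

The class's rule yields -35.7 kcal/mol plus 17.4 kcal/mol, that is -18.3 kcal/mol, and leaves 0.1 kcal/mol to the computed -18.4 kcal/mol: inside the class's margin of 1.2 kcal/mol; of the two the class's rule lands nearer. B3LYP-D3(BJ)/def2-SVP puts this step's electronic reaction energy too high: on the same geometries ωB97M-V/def2-TZVP gives -43.6 kcal/mol.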